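Read from `FC(F)[C:10]([CH:4]=[C:3]=[O:1])=[O:6].FC(F)(F)/[N:2]=[CH:9]/c1ccccc1>>FC(F)[C:10]1=[CH:4][C:3](=[O:1])[N:2](C(F)(F)F)[C@H:9](c2ccccc2)[O:6]1`, the bonds to make are O6-C9 and N2-C3, and no bond breaks outright.

As drawn, from left to right, this step is a [4+2] cycloaddition of an alpha-oxoketene with an imine to a 2,3-dihydro-1,3-oxazin-4-one.

On the left stand two molecules. One is the alpha-oxoketene: O1 is double-bonded to C3, C3 is double-bonded to C4, C4 carries one hydrogen and is joined to C10, and C10 is a ketone carbon, double-bonded to O6, with a difluoromethyl group as its other substituent. The other is the imine: C9 carries one hydrogen and a phenyl group and is double-bonded to N2, and N2 carries a trifluoromethyl group.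

On the right stands one molecule, a six-membered ring with one oxygen and one nitrogen in it. The new O6-C9 bond joins the former ketone oxygen to the imine carbon. The new N2-C3 bond joins the imine nitrogen to the central carbon of the ketene. O6-C10 drops to a single bond. C9-N2 drops to a single bond. C4-C3 drops to a single bond, and C10-C4 rises to a double bond. C3 is now a ring carbonyl carbon, with O1, C4 and N2 as its neighbours. C10 now has O6, C4 and the difluoromethyl carbon as neighbours. C9 now bears O6, N2, a hydrogen and the phenyl group, and the product is drawn with one defined configuration there.

By reaction energy is meant the difference between the separate, relaxed molecules of the two sides; one set of geometries, optimised at B3LYP-D3(BJ)/def2-SVP, serves both levels; the energies are electronic, in the gas phase.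

For this step the calculation gives a reaction energy of -31.5 kcal/mol at B3LYP-D3(BJ)/def2-SVP and of -19.8 kcal/mol at B3LYP-D3(BJ)/def2-TZVP: a shift of +11.7 kcal/mol.

Among the 40 steps counted for this class, the shift has a median of +11.1 kcal/mol, eight of ten from +8.6 kcal/mol to +12.3 kcal/mol; among those counted, this step lies inside that span.

For a further step of this class, the reaction energy at B3LYP-D3(BJ)/def2-TZVP is estimated as the one at B3LYP-D3(BJ)/def2-SVP plus 11.1 kcal/mol, give or take 2.5 kcal/mol, as far as that span reaches from the median; it is the shift's spread that the margin measures: how near either level comes to the true value is another matter.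

Worked on this step, -31.5 kcal/mol plus 11.1 kcal/mol makes -20.4 kcal/mol, where B3LYP-D3(BJ)/def2-TZVP gives -19.8 kcal/mol, a gap of 0.6 kcal/mol, inside the margin.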